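`COC(=O)[C:3]1=[C:9](OC(C)=O)[N:6](C)[C:5](=[O:10])[C:1]1=[O:8]>>COC(=O)[C:3](/[C:9](OC(C)=O)=[N:6]/C)=[C:1]=[O:8].[C-:5]#[O+:10]`

`COC(=O)[C:3]1=[C:9](c2ccccc2F)[N:6](C)[C:5](=[O:10])[C:1]1=[O:8]>>COC(=O)[C:3](/[C:9](c1ccccc1F)=[N:6]/C)=[C:1]=[O:8].[C-:5]#[O+:10]`

The two reactions drawn here belong to one class: read from left to right, each is a loss of carbon monoxide from a pyrrole-2,3-dione to an imidoylketene.

One group separates the two reactants: C9 bears an acetoxy group, bound through oxygen, in the acetoxy member and a 2-fluorophenyl group, bound through a ring carbon, in the 2-fluorophenyl member. Everything else in the two drawings is identical. Each reactant is built on a five-membered ring of four carbons and one nitrogen. Around that ring run C1, which carries the carbonyl oxygen O8; C3, which carries a methyl ester group; C9; N6, which carries a methyl group; and C5, which carries the carbonyl oxygen O10. C3 and C9 share the ring's carbon-carbon double bond. In both reactions N6-C5 breaks and C5-C1 breaks, and no new bond forms between atoms that were unconnected. The ring opens, and C5 departs with O10 as carbon monoxide, C5-O10 rising to a triple bond. N6-C9 rises to a double bond, giving an imine with N6 as its nitrogen. C3-C9 drops to a single bond. C1-C3 rises to a double bond, and C3, C1 and O8 make up the ketene unit of the second product, the imidoylketene. The varied group sits on C9, an atom that neither gains nor loses a neighbour. C9 is bonded directly to N6, one of the two atoms whose bond to C5 breaks.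

Gaps of 1.0 kcal/mol or less are left uncalled; the two barriers have one kind of zero: the reactant at its lowest located minimum; the geometries come from B3LYP-D3(BJ)/def2-SVP for both levels; the barriers are told in electronic energy, in the gas phase. At B3LYP-D3(BJ)/def2-SVP one finds a barrier of 42.4 kcal/mol for the acetoxy member and of 45.4 kcal/mol for the 2-fluorophenyl member; between the two lies a gap of 3.0 kcal/mol, the acetoxy member being the lower. At B3LYP-D3(BJ)/def2-TZVP the barrier is 37.8 kcal/mol for the acetoxy member and 40.5 kcal/mol for the 2-fluorophenyl member: the acetoxy member has the lower one, by 2.7 kcal/mol. With the change of level the acetoxy member's barrier moves by -4.6 kcal/mol and the 2-fluorophenyl member's by -4.9 kcal/mol; the gap, the 2-fluorophenyl member's barrier less the acetoxy member's, goes from +3.0 kcal/mol to +2.7 kcal/mol: a move of 0.3 kcal/mol. For the 202 pairs counted in this class, which 139 reactions make up, the sizes of the moves have these medians: 5.1 kcal/mol for a barrier, 0.3 kcal/mol for a gap; for eight of ten gaps the move is 0.5 kcal/mol or less; among the 139 pairs with a called gap at B3LYP-D3(BJ)/def2-SVP the order is the same at B3LYP-D3(BJ)/def2-TZVP for 126, the other way round for none and too close to call for 13; the count holds this pair too. Should a further pair of this class come up, what the gap is at B3LYP-D3(BJ)/def2-SVP serves as the estimate at B3LYP-D3(BJ)/def2-TZVP, and 0.5 kcal/mol is what eight of ten keep within; against a gap's 0.3 kcal/mol, a barrier's own median move is 5.1 kcal/mol: twice as much or more; the 0.5 kcal/mol comes from the spread of the gaps' moves and holds nothing of the error of either level. This pair's gap moves by 0.3 kcal/mol, within the 0.5 kcal/mol that eight of ten keep; and the order stands: the lower barrier is the acetoxy member's at B3LYP-D3(BJ)/def2-SVP and at B3LYP-D3(BJ)/def2-TZVP.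

How often such an estimate holds was counted on some computed cases of the class; for further cases it may hold less often.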